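Look at the ring of six reacting atoms at the saddle point of this step, and take it from the drawing: `[H]/N=[C:4](/N)[CH2:7][CH:6]=[O:5].C[OH:2]>>[H]/N=[C:4](/N)[CH:6]([OH:5])[CH2:7][O:2]C`. The steps of one class all share one pattern of changing bonds between the same elements; in this step a carbon-carbon bond forms, a carbon-oxygen bond forms, a hydrogen-oxygen bond forms, a carbon-carbon bond breaks, a hydrogen-oxygen bond breaks and a carbon-oxygen double bond becomes a single bond; the members are steps that start from two molecules, taken from a public data set and computed anew. Of a structure only the changing bonds, and which of them have an atom in common, decide on membership; 10 non-hydrogen atoms is the largest member's size.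

What do you have on the left? One molecule is a chain of three carbons, neutral as drawn. C4 stands at its end and carries no hydrogen: its neighbours are an imine nitrogen, an amino nitrogen and C7. C7 is a methylene carbon with two hydrogens, bonded to C4 and C6. C6 is the aldehyde carbon, with one hydrogen and a double bond to O5. The other molecule is methanol, also neutral, whose O2 bears a methyl group and H2.

Which bonds change at C7? C7-C4 breaks and C7-O2 forms, and C7 exchanges a carbon neighbour for an oxygen neighbour. And at C6? C6-C4 forms, the new bond to the carbon with the two nitrogens, and C6-O5 drops to a single bond. What happens to H2? O2-H2 breaks and O5-H2 forms.

What is new in the product? C6 now bears C4 and a hydroxyl group made of O5 and the former H2, and C7 bears a methoxy group through O2.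

The two barriers told here count from the separated molecules; in this class two molecules meet at the saddle point; all at B3LYP-D3(BJ)/def2-SVP, geometries and harmonic frequencies too, as ideal gases at 298.15 K and 1 atm each. The Gibbs free energy of activation is the electronic barrier plus the changes in zero-point energy and thermal enthalpy, plus the entropy term, which is minus the temperature times the change in entropy. +11.7 kcal/mol: that is the correction of this step, whose barrier is 56.8 kcal/mol in electronic energy and 68.5 kcal/mol in free energy. At the saddle point the two partners travel and tumble as one body; the free motion that is lost shows in the entropy term, +12.5 kcal/mol by itself. 33 of this class's steps give a median correction of +10.9 kcal/mol; their middle four fifths span +9.7 kcal/mol to +11.7 kcal/mol; the step told here lies at the upper end of that range. For a further step of the class: its electronic barrier plus 10.9 kcal/mol, margin 1.2 kcal/mol: enough in at least four of five counted steps. For this step the sum is 67.7 kcal/mol, the computed barrier 68.5 kcal/mol: a gap of 0.8 kcal/mol, inside the margin.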